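Look at what sits on the reacting atoms. In the ring `[cH:6]1[cH:5][n:8][n:11][cH:1][n:9]1`, C1 stands between two ring nitrogens, N9 and N11, while C5 has one ring nitrogen, N8, on one side and C6 on the other. In the alkene `CN(C)C(=O)[C:2](C)=[CH2:10]`, C2 carries a methyl group and the dimethylamide group, and C10 is a plain methylene end. The step as drawn is `[cH:6]1[cH:5][n:8][n:11][cH:1][n:9]1.CN(C)C(=O)[C:2](C)=[CH2:10]>>CN(C)C(=O)[C@:2]1(C)[C@@H:5]2[CH:6]=[N:9][C@@H:1]([N:11]=[N:8]2)[CH2:10]1`. The step drawn here, read from left to right, is a Diels-Alder reaction of an azine with an alkene. Two bonds form, C5-C2 and C1-C10. C2-C10 drops to a single bond, while N8-N11 and C6-N9 each rise to a double bond.

A chemist with only this drawing has some guesswork to do. From these structures the forecaster reasoned that the pairing was a mismatch. The ring would want an electron-rich partner, and the amide-bearing alkene would itself be electron-poor. The forecaster concluded that orbital overlap would be modest. That mismatch should cost energy at the barrier. C1 should be the most electron-deficient of the two ring ends, and C10 should be the most accessible alkene carbon; the forecaster also mistook C10 for the alkene's nucleophilic end, though as the β carbon of an unsaturated amide it is the electrophilic one. The forecaster expected that pairing to make C1-C10 the first bond to form. C5-C2 should lag, held back at C2 by the methyl and amide groups. Both bonds should still form in one continuous motion through a single transition state with no intermediate. The forecaster argued that the mismatch would put the transition state roughly midway.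

Now for the path itself, read from the reactant end. What follows is electronic energy at B3LYP-D3(BJ)/def2-SVP in the gas phase wherever nothing else is named, with each barrier counted from the complex of the two partners. By bond order is meant the Wiberg bond order in the IAO basis. Start with the gaps at C5-C2 and C1-C10: 3% into the stretch of the path in which the bonds change, the electronic energy at B3LYP-D3(BJ)/def2-SVP in the gas phase stands at 13.2 kcal/mol above the complex of the two partners; C5-C2 is 2.67 Å long (bond order 0.05), C1-C10 is 2.55 Å long (0.06).

Where does the transition state lie? The transition state comes at 54% of the stretch of the path in which the bonds change. For its height, the calculation reaches a barrier of 28.3 kcal/mol in electronic energy above the complex of the two partners at ωB97M-V/def2-TZVP//B3LYP-D3(BJ)/def2-SVP in the gas phase. The path itself has a barrier of 26.8 kcal/mol in electronic energy above the complex of the two partners at B3LYP-D3(BJ)/def2-SVP in the gas phase. The blind forecast of 27.0 kcal/mol for the barrier in electronic energy above the complex of the two partners at B3LYP-D3(BJ)/def2-SVP in the gas phase lies 0.2 kcal/mol over the calculated value and counts as a hit.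

Next, the position of that saddle point. The blind forecast that the transition state would be central holds: the two forming bonds have made 43% of their change in bond order at the transition state, on average: by that measure (under 40% early, over 60% late) it is central; where it lies on the way, in per cent of the stretch, is another measure.

How many stages does the path run through? The blind forecast that the path would run in one stage holds: the path has a single stage.

Do C1-C10 and C5-C2 change together or one after the other? The forecast that C1-C10 would change before C5-C2 along the path has the numbers leaning its way: they put C1-C10 ahead, though not by enough on every measure for a firm call.

Past the saddle, look again at C5-C2 and C1-C10: 75% into the stretch of the path in which the bonds change, the electronic energy at B3LYP-D3(BJ)/def2-SVP in the gas phase stands at 19.6 kcal/mol above the complex of the two partners; C5-C2 is 2.01 Å long (bond order 0.63), C1-C10 is 1.83 Å long (0.74). The point at 75% of that stretch is not the path's end: its energy stands 23.9 kcal/mol above the minimum at the product end of the path. Overall the calculation arrives at a reaction energy in electronic energy between the minima at the two ends of the path at B3LYP-D3(BJ)/def2-SVP in the gas phase that comes to -4.3 kcal/mol. This step's reaction energy is better taken from ωB97M-V/def2-TZVP, which on the same geometries gives -10.5 kcal/mol.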